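The bonds to be broken and made lie among the labelled atoms of this reaction: `C[C@@H:7]1[CH2:8][C@@H:9]2[CH:1]=[CH:11][C@H:2]1[CH:6]=[CH:5]2>>C[CH:7]=[CH2:8].[cH:9]1[cH:1][cH:11][cH:2][cH:6][cH:5]1`. As drawn, from left to right, this step is a retro-Diels-Alder loss of an alkene from a bicyclooctadiene to an arene. Two bonds have to break, C9-C8 and C2-C7, and the drawing shows no new bond between atoms that start apart. Every other change lies between atoms already joined.

One neutral molecule goes in, and it holds nine carbons: eight in the bicycle and one in the methyl group. C9 and C2 are the two bridgeheads, and each bears one hydrogen. Three bridges of two carbons link them. In the first, C1-C11 is drawn as a double bond, with C1 attached to C9 and C11 attached to C2. In the second, C6-C5 is drawn as a double bond, with C5 attached to C9 and C6 attached to C2. The third bridge is saturated. Its C8 is a methylene carbon attached to C9, and its C7 bears one hydrogen and the methyl group and is attached to C2. That methyl group is the one substituent in the molecule; the other seven ring carbons carry hydrogen alone. Any two bridges, with the bridgeheads, make a six-membered ring as drawn.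

Breaking C9-C8 and C2-C7 releases the saturated bridge with its methyl group, a unit of three carbons. C7-C8 rises to a double bond, and this unit leaves as propene, with C8 as its methylene end and the methyl group still on C7. The other six carbons, C9, C1, C11, C2, C6 and C5, are left as the new benzene ring, each bearing one hydrogen. C9 and C2 now each have two carbon neighbours, both in that ring.

Both barriers count from the reactant at its lowest located minimum, at B3LYP-D3(BJ)/def2-SVP, with geometries and harmonic frequencies of that level, as an ideal gas at 298.15 K and 1 atm; in this class one molecule passes through the saddle point. From electronic to Gibbs free energy a barrier adds three changes: zero-point energy, thermal enthalpy, and entropy times minus the temperature. This reaction's barrier: 28.5 kcal/mol in electronic energy, 25.5 kcal/mol in free energy; the correction is -3.0 kcal/mol. One molecule keeps its translation and nearly all its rotation: the entropy term alone comes to -0.8 kcal/mol. Over 113 counted reactions of the class: a median of -3.0 kcal/mol, -3.4 kcal/mol to -2.7 kcal/mol for four in five; here it lies inside that range. Taking 3.0 kcal/mol off the electronic barrier of each of these reactions gave the one in free energy to within 0.4 kcal/mol in at least four cases in five: the margin to keep. For this reaction the median correction gives 25.5 kcal/mol, the computed barrier 25.5 kcal/mol: a gap of 0.0 kcal/mol, inside the margin. On the same geometries the more reliable ωB97M-V/def2-TZVP gives this step an electronic barrier of 35.5 kcal/mol.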